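`C=CC[N:1]=[N+:7]=[N-:3].C/[CH:2]=[CH:6]/OC(F)(F)F`

How far does the barrier of an azide cycloaddition move when the group on N1 is exchanged, methoxymethyl for allyl, and what changes with it at the transition state? The allyl member is drawn as `C=CC[N:1]=[N+:7]=[N-:3].C/[CH:2]=[CH:6]/OC(F)(F)F>>C=CC[N:1]1[N:7]=[N:3][C@@H:6](OC(F)(F)F)[C@@H:2]1C`, and the methoxymethyl member as `COC[N:1]=[N+:7]=[N-:3].C/[CH:2]=[CH:6]/OC(F)(F)F>>COC[N:1]1[N:7]=[N:3][C@H:6](OC(F)(F)F)[C@H:2]1C`. Both start from the same alkene, `C/[CH:2]=[CH:6]/OC(F)(F)F`, whose C2 carries a methyl group and whose C6 carries the trifluoromethoxy group. The azide chain runs N1, N7, N3, and its two ends attach to the alkene: N1-C2 forms at one end and N3-C6 forms at the other, closing a ring of five atoms. C2-C6 drops to a single bond, and N1-N7 drops to a single bond. The one difference between the members is the group on N1, an atom that gains a bond in the step. The allyl group brings a carbon-carbon double bond of its own, the methoxymethyl group an ether oxygen, and neither of these stands in the new ring.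

Does the barrier respond to this exchange? Does N1-C2, the bond at the changed atom, come along differently from N3-C6? Does the charge on N1 differ between the members? And where does each step end?

Unless something else is named, barriers are counted from the separated molecules and given in electronic energy, in the gas phase, at ωB97M-V/def2-TZVP//B3LYP-D3(BJ)/def2-SVP. In the calculation, from the methoxymethyl member to the allyl member the barrier in electronic energy above the separated molecules at ωB97M-V/def2-TZVP//B3LYP-D3(BJ)/def2-SVP in the gas phase goes down by 1.2 kcal/mol, from 24.2 kcal/mol to 23.0 kcal/mol.

Next come the two transition states, in each of which the reacting atoms form a ring of five atoms. For the bonds and atoms in them, by bond order is meant the Wiberg bond order in the IAO basis, by charge the IAO charge, at B3LYP-D3(BJ)/def2-SVP. Attention belongs on N1-C2, the bond that starts from the atom carrying the change, and on its partner N3-C6. Is either bond further along in either member? N1-C2 and N3-C6 are about equally far along at the transition state of the allyl member, and at the transition state of the methoxymethyl member, N3-C6 and N1-C2 are about equally far along. On the path as a whole, the transition state is early in both members. Set side by side, the two members are about the same in the share of its change in bond order that N1-C2 has made, the share of its change in bond order that N3-C6 has made, the charge on N3, the charge on C2 and the charge on C6, all at the transition state. The atom carrying the varied group stands outside that list. At N1 itself, the charge on N1 at the transition state of the methoxymethyl member, -0.23 e, is more negative than that at the transition state of the allyl member, -0.20 e.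

The step ends at the ring, drawn for the allyl member as `C=CC[N:1]1[N:7]=[N:3][C@@H:6](OC(F)(F)F)[C@@H:2]1C` and for the methoxymethyl member as `COC[N:1]1[N:7]=[N:3][C@H:6](OC(F)(F)F)[C@H:2]1C`, with N7 and N3 joined by a double bond and C2 and C6 as its two saturated carbons. On the energy of the whole step, the reaction energy in electronic energy between the separate, relaxed molecules of the two sides at ωB97M-V/def2-TZVP//B3LYP-D3(BJ)/def2-SVP in the gas phase for the methoxymethyl member, -33.7 kcal/mol, is lower than that for the allyl member, -32.2 kcal/mol. One further pair of barriers belongs beside the opening pair. The barrier in electronic energy above the separated molecules at B3LYP-D3(BJ)/def2-SVP in the gas phase for the methoxymethyl member, 16.4 kcal/mol, and that for the allyl member, 16.2 kcal/mol, are about the same.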